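`C[C:3]1=[CH:2][CH:4]=[CH:9]C1.FC(F)[CH:1]=[O:7]`

Six atoms form the ring in which the bonds change at the transition state: C3, C2, C4 and C9 of the diene, with C1 and O7 of the aldehyde. The difluoromethyl case is drawn as `C[C:3]1=[CH:2][CH:4]=[CH:9]C1.FC(F)[CH:1]=[O:7]>>C[C@:3]12C[C@H:9]([CH:4]=[CH:2]1)[C@H:1](C(F)F)[O:7]2`. Read from the two sides of that equation, two bonds form, C9-C1 and C3-O7. C4-C2 rises to a double bond, while C9-C4, C2-C3 and C1-O7 each drop to a single bond.

Both reactions start from the diene `CC1=CC=CC1` and differ in one group. The aldehyde `[O:7]=[CH:1]C(F)F` carries difluoromethyl on C1, and the aldehyde `CCCC=O` carries propyl on the same atom. The varied group sits directly on an atom that gains a bond. What does this one change do to the barrier? Do the two new bonds stand at different stages in the two members? And where does each step end?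

For the energies, the level is ωB97M-V/def2-TZVP//B3LYP-D3(BJ)/def2-SVP in the gas phase, the energies are given in electronic energy and a barrier is counted from the separated molecules, unless something else is named. Between the two aldehydes, going from the difluoromethyl member to the propyl member raises the barrier in electronic energy above the separated molecules at ωB97M-V/def2-TZVP//B3LYP-D3(BJ)/def2-SVP in the gas phase by 8.8 kcal/mol, from 9.4 kcal/mol to 18.2 kcal/mol.

The saddle points come next. The difluoromethyl member has an endo transition state with respect to its difluoromethyl group, and the propyl member an endo one with respect to its propyl group. For the progress of the bonds, by bond order is meant the Wiberg bond order in the IAO basis, at B3LYP-D3(BJ)/def2-SVP. The group stands on C1. The bond to ask about is C9-C1, and then C3-O7 at the other end of the ring. How far has each come? In the calculation, the two members are about the same in the mean share of their change in bond order that the two forming bonds have made, the share of its change in bond order that C9-C1 has made and the share of its change in bond order that C3-O7 has made, all at the transition state. Within each member, C9-C1 is further along than C3-O7 at the transition state of the difluoromethyl member, and at the transition state of the propyl member, C9-C1 is further along than C3-O7.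

How evenly do the two new bonds change? The computed values are a synchronicity of 0.71 at the transition state of the difluoromethyl member and a synchronicity of 0.76 at the transition state of the propyl member. Where on the path does the saddle point stand? Here the transition state is central in both members.

Now the ends of the two steps. Between reactants and products, the reaction energy in electronic energy between the separate, relaxed molecules of the two sides at ωB97M-V/def2-TZVP//B3LYP-D3(BJ)/def2-SVP in the gas phase for the difluoromethyl member, -21.2 kcal/mol, is lower than that for the propyl member, -13.0 kcal/mol. For the geometry optimisations themselves, the barrier in electronic energy above the separated molecules at B3LYP-D3(BJ)/def2-SVP in the gas phase for the difluoromethyl member, 5.5 kcal/mol, is lower than that for the propyl member, 15.3 kcal/mol.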